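`COC[C:3]1=[CH:7][CH2:9][N:8]=[N:2][C@H:4]1c1ccccc1>>COC/[C:3]([CH:7]=[CH2:9])=[CH:4]\c1ccccc1.[N:8]#[N:2]`

`N#CC[C:3]1=[CH:7][CH2:9][N:8]=[N:2][C@H:4]1c1ccccc1>>N#CC/[C:3]([CH:7]=[CH2:9])=[CH:4]\c1ccccc1.[N:8]#[N:2]`

Read from left to right, both reactions drawn here are of one class: each is a retro-Diels-Alder loss of dinitrogen from a 3,6-dihydropyridazine to a diene.

The single change between the two structures is the group on C3: a methoxymethyl group in the methoxymethyl member, a cyanomethyl group in the cyanomethyl member. Everything else in the two drawings is identical, labels included.

Each reactant is a six-membered ring of four carbons and two adjacent nitrogens, with one carbon-carbon double bond and one nitrogen-nitrogen double bond. Going round it: C3 is double-bonded to C7, C7 is joined to the methylene carbon C9, C9 to N8, N8 is double-bonded to N2, N2 is joined to C4, and C4 closes back to C3. C4 is a stereocentre carrying a phenyl ring and one hydrogen.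

Two bonds break in both members, C9-N8 and C4-N2, and no bond forms between atoms that were apart. N2-N8 rises to a triple bond and leaves as dinitrogen. In the remaining carbon chain, C9-C7 rises to a double bond, C3-C4 rises to a double bond, and C7-C3 drops to a single bond.

The changed group sits on C3. C3 itself breaks no bond, and it stands next to C4, one end of a breaking bond. In each group a methylene carbon is the atom attached to C3, and the methoxy or cyano part hangs on that methylene.

Each member gives dinitrogen and an open-chain diene running C9, C7, C3, C4, with the changed group on C3 and the phenyl ring on C4.

Either member's barrier starts from the reactant at its lowest located minimum; the kind of energy and the level stay the same throughout: electronic energy, at B3LYP-D3(BJ)/def2-SVP; one set of geometries, from the gas phase, serves both media; which barrier is the lower is said only for gaps over 1.0 kcal/mol.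

In the gas phase, the methoxymethyl member has a barrier of 7.7 kcal/mol and the cyanomethyl member one of 8.5 kcal/mol: the two lie 0.8 kcal/mol apart, too close to call.

The methoxymethyl member's barrier stands at 8.1 kcal/mol and the cyanomethyl member's at 9.2 kcal/mol in a conductor-like polarizable continuum model of toluene; the gap is 1.1 kcal/mol, and the lower barrier is the methoxymethyl member's.

The methoxymethyl member's barrier moves by +0.4 kcal/mol from the gas phase to the conductor-like model of toluene, the cyanomethyl member's by +0.7 kcal/mol; with its sign, as the cyanomethyl member's barrier less the methoxymethyl member's, the gap reads +0.8 kcal/mol and then +1.1 kcal/mol: a move of 0.3 kcal/mol.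

Among 315 counted pairs that 253 reactions of the class form, barriers move by 1.1 kcal/mol in the median, gaps by 0.2 kcal/mol, each taken without its sign; in eight of ten pairs the gap moves by 0.4 kcal/mol at most; 144 of the pairs have a gap that is called in the gas phase: in the conductor-like model of toluene the order is kept in 127 of these, turned round in none and too close to call in 17; the count takes in this pair too.

If a further pair of this class is in question, the gap in the gas phase carries over to the conductor-like model of toluene as it is, within 0.4 kcal/mol in eight cases of ten; a single barrier is another matter: its median move, 1.1 kcal/mol, is at least twice the gap's, 0.2 kcal/mol; none of these numbers says how accurate the continuum model is.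

Here the gap moves by 0.3 kcal/mol, which is within the allowance of 0.4 kcal/mol; the order of the two is too close to call in the gas phase and called in the conductor-like model of toluene, with the methoxymethyl member the lower.

How often such an estimate holds was counted on some computed cases of the class; for further cases it may hold less often.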